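A first look at the structures goes to the acetyl group and the two nitrogens of the drawn step: `CC[N:1](/[CH:3]=[N:8]/c1ccccc1)[C:4](C)=O>>CC/[N:1]=[CH:3]/[N:8](c1ccccc1)[C:4](C)=O`. The step drawn here, read from left to right, is a 1,3-shift of an acyl group between the two nitrogens of an amidine. In the reactant N1 carries the ethyl group, the acetyl carbon C4 and the amidine carbon C3, and C3 is double-bonded to N8, which bears the phenyl ring. In the product C4 stands on N8 and the ethyl group remains on N1. The C4-N8 bond forms and C4-N1 breaks. N1-C3 rises to a double bond and C3-N8 drops to a single bond.

The forecaster pictured the acetyl carbon passing from N1 to N8 in one shift. The forecaster judged N8 to be the nucleophile of the step. The forecaster reasoned that the phenyl group would draw the lone pair of N8 into the ring. That should make N8 a weaker donor than an alkyl imine nitrogen. The forecaster thought that the ethyl-bearing N1 would be a good donor and would bind C4 firmly in the reactant. The forecaster argued that both effects should raise the cost of the shift. It also expected the amidine to want to stay planar. The acyl carbon would then have to approach from a poor angle, the forecaster reasoned. The forecaster inferred an estimate of the barrier from these costs. For the geometry, the forecaster reasoned that the two nitrogens were similar in kind and that the acetyl would be delivered directly from one to the other. It expected a nearly symmetric transition state. The breaking C4-N1 bond should be stretched slightly more than the forming C4-N8 bond. The forecaster expected the acyl group to end on the less donating nitrogen. The two ends of the step should then lie close in energy, with the product perhaps slightly above the reactant. The forecaster concluded that the transition state would be central.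

Energies come first among the results. Unless something else is named, an energy here is a free energy (low modes after Grimme, 1 M) at ωB97M-V/def2-TZVP on geometries from B3LYP-D3(BJ)/def2-SVP in the gas phase and a barrier is counted from the reactant at its lowest located minimum. The step carries a reaction energy of 3.6 kcal/mol in free energy (low modes after Grimme, 1 M) between the reactant and the product, each at its lowest located minimum at ωB97M-V/def2-TZVP//B3LYP-D3(BJ)/def2-SVP in the gas phase. The surrounding medium is the next question for the climb. Going from the gas phase to a conductor-like polarizable continuum model of toluene at B3LYP-D3(BJ)/def2-SVP, in electronic energy, moves the barrier, counted from the reactant at its lowest located minimum, by 0.4 kcal/mol: the two values count as about the same. Going from the gas phase to a conductor-like polarizable continuum model of acetonitrile at B3LYP-D3(BJ)/def2-SVP, in electronic energy, moves the barrier, counted from the reactant at its lowest located minimum, by 0.9 kcal/mol: the two values count as about the same. Now the height of the climb in the gas phase, taken method by method. One set of structures, the saddle point and the minima on both sides as optimised at B3LYP-D3(BJ)/def2-SVP, gives a barrier in free energy (low modes after Grimme, 1 M) above the reactant at its lowest located minimum in the gas phase of 37.3 kcal/mol at B3LYP-D3(BJ)/def2-SVP, 37.9 kcal/mol at B3LYP-D3(BJ)/6-31G(d), 37.7 kcal/mol at B3LYP-D3(BJ)/def2-TZVP, 36.2 kcal/mol at PBE0-D3(BJ)/def2-SVP and 39.2 kcal/mol at ωB97M-V/def2-TZVP. The blind forecast of 30.0 kcal/mol for the barrier in free energy (low modes after Grimme, 1 M) above the reactant at its lowest located minimum at ωB97M-V/def2-TZVP//B3LYP-D3(BJ)/def2-SVP in the gas phase came out 9.2 kcal/mol too low.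

Next comes the saddle point itself, which has a single imaginary frequency of 312i cm-1. Of the stretching of the two forming and breaking bonds in the imaginary mode, C4-N1 makes up 60%. The acyl carbon starts out with a C4-N1 distance of 1.41 Å at the reactant end of the path. The optimised saddle point has a C4-N1 distance of 1.79 Å at the transition state. On that distance, the forecast of 1.95 Å for C4-N1 came out 0.16 Å too long. On the side of N8, the path ends with a C4-N8 distance of 1.42 Å at the product end of the path. The saddle point, in turn, shows a C4-N8 distance of 1.75 Å at the transition state. The forecast of 1.88 Å for C4-N8 came out 0.13 Å too long, which counts as a hit.

The electronic picture of the same structure comes from bond orders and charges. The bond orders are of Wiberg's kind, in the IAO basis and the charges are IAO charges, at B3LYP-D3(BJ)/def2-SVP. The acyl carbon is bound at the saddle point with a bond order of 0.52 for C4-N1 at the transition state and a bond order of 0.56 for C4-N8. Within the amidine unit the calculation has a bond order of 1.51 for N1-C3 and a bond order of 1.38 for C3-N8. The nitrogen that receives the acyl group carries -0.32 e on N8 at the reactant end of the path and -0.22 e on N8 at the transition state. The nitrogen that gives it up carries -0.16 e on N1 at the reactant end of the path and -0.23 e on N1 at the transition state. The acyl carbon itself carries 0.43 e on C4 at the reactant end of the path and 0.45 e on C4 at the transition state.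

How far have the two bonds at the acyl carbon come by this point? C4-N1 has covered 52% of the way to its product bond order, and C4-N8 has covered 51% of the way to its product bond order. The two forming and breaking bonds have made 52% of their change in bond order on average. The blind forecast that the transition state would be central holds: the transition state is central.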